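What can be read off the drawings before any energy is asked for? The diene `Cl[c:6]1o[cH:5][cH:9][cH:7]1` is a five-membered ring with one oxygen; C6 bears the chlorine, C5 bears a hydrogen, and both are joined to the ring oxygen. The dienophile `C/[CH:2]=[CH:3]\C#N` has a methyl group on C2 and a cyano group on C3, both on one side of the double bond.

Which bonds can be made? In the two ortho paths C6-C3 forms and C5-C2 forms, which places the cyano-bearing carbon next to the chlorine-bearing one. In the two meta paths C6-C2 forms and C5-C3 forms, and the methyl-bearing carbon is then joined to C6. Each pairing comes in an endo and an exo version, four paths in all, and in each the reacting atoms form a ring of six atoms at the transition state. The endo ortho path reads `Cl[c:6]1o[cH:5][cH:9][cH:7]1.C/[CH:2]=[CH:3]\C#N>>C[C@@H:2]1[C@H:5]2O[C@:6](Cl)([CH:7]=[CH:9]2)[C@@H:3]1C#N`, and the endo meta path ends at `C[C@H]1[C@@H](C#N)[C@H]2C=C[C@]1(Cl)O2`.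

What would one say from the structures alone? The forecaster reasoned that the chlorine lone pairs would put the larger coefficient of the filled diene orbital on C5. It reasoned that the cyano group would put the larger coefficient of the empty dienophile orbital on C2. The ortho pairing was therefore expected to give the better orbital match. The forecaster argued that the meta pairing would press the methyl group against the chlorine. Within each pairing the endo approach was expected to have the lower barrier, and the forecaster expected that the choice of pairing would count for more than endo against exo.

An order of barriers needs a convention, and here what follows is electronic energy at ωB97M-V/def2-TZVP on geometries from B3LYP-D3(BJ)/def2-SVP in the gas phase wherever nothing else is named, with each barrier counted from the separated molecules. On the order of the four: the blind forecast that the barriers would rise in the order the endo ortho path, the exo ortho path, the endo meta path and the exo meta path does not hold: in rising order of the barrier in electronic energy above the separated molecules at ωB97M-V/def2-TZVP//B3LYP-D3(BJ)/def2-SVP in the gas phase: the endo meta path, 19.8 kcal/mol, and the endo ortho path, 20.4 kcal/mol, about the same; the exo meta path, 22.4 kcal/mol, and the exo ortho path, 22.5 kcal/mol, about the same.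

How wide is the whole spread? The four paths span a range of 2.7 kcal/mol between the lowest and the highest value of the barrier in electronic energy above the separated molecules at ωB97M-V/def2-TZVP//B3LYP-D3(BJ)/def2-SVP in the gas phase in the series. How far apart are the two endo paths? In the computed energies the barrier in electronic energy above the separated molecules at ωB97M-V/def2-TZVP//B3LYP-D3(BJ)/def2-SVP in the gas phase of the endo meta path and that of the endo ortho path lie 0.6 kcal/mol apart, which counts as about the same. As for naming one of them, the endo meta path and the endo ortho path lie too close to name a winner. What separates endo from exo within the meta pairing? There the barrier in electronic energy above the separated molecules at ωB97M-V/def2-TZVP//B3LYP-D3(BJ)/def2-SVP in the gas phase of the endo meta path lies 2.6 kcal/mol below that of the exo meta path.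

What do the saddle points look like? A word on terms is needed: by bond order is meant the Wiberg bond order in the IAO basis, by charge the IAO charge, at B3LYP-D3(BJ)/def2-SVP. On position along the path, the transition state is central in all four paths. Are the two new bonds equally long in each? For the ortho pairing, C5-C2 at the transition state of the endo ortho path, 1.98 Å, is shorter than C6-C3, 2.28 Å, and C6-C3 at the transition state of the exo ortho path, 2.36 Å, is longer than C5-C2, 1.96 Å. For the exo ortho structure there is also a statement on progress: C5-C2 is further along than C6-C3 at the transition state of the exo ortho path. For the meta pairing, C5-C3 at the transition state of the endo meta path, 2.24 Å, is longer than C6-C2, 2.02 Å, and C5-C3 at the transition state of the exo meta path, 2.20 Å, is longer than C6-C2, 2.07 Å.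

Where does the charge sit on the two alkene carbons? The endo ortho saddle point carries -0.23 e on C3 at the transition state of the endo ortho path and -0.10 e on C2. The endo meta saddle point carries -0.22 e on C3 at the transition state of the endo meta path and -0.10 e on C2.

What is left to ask about is the product side. For the four products, in rising order of the reaction energy in electronic energy between the separate, relaxed molecules of the two sides at ωB97M-V/def2-TZVP//B3LYP-D3(BJ)/def2-SVP in the gas phase: the endo meta path, -15.6 kcal/mol; the endo ortho path, -14.5 kcal/mol, and the exo meta path, -13.8 kcal/mol, about the same; the exo ortho path, -12.7 kcal/mol. Does the reaction energy go along with the barrier here?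

Among the four paths, in every pair that differs in both, the lower barrier in electronic energy above the separated molecules at ωB97M-V/def2-TZVP//B3LYP-D3(BJ)/def2-SVP in the gas phase goes with the lower reaction energy between the separate, relaxed molecules of the two sides; in one further pair the barrier differs though the reaction energy does not.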